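`[O-][N+:2]([O-])=[C:6]1CCCC1.FC(F)C[CH:7]=[O:9]`

I have to make C6-C7 in this step, `[O-][N+:2]([O-])=[C:6]1CCCC1.FC(F)C[CH:7]=[O:9]>>O=[N+:2]([O-])[C:6]1([C@H:7](CC(F)F)[O-:9])CCCC1`, and C6-N2 and C7-O9 each drop to a single bond. As drawn, from left to right, this step is an addition of a nitronate to an aldehyde, the carbon-carbon step of the Henry reaction.

I take the left partner, `[O-][N+:2]([O-])=[C:6]1CCCC1`. It is a ring of five carbons, and C6 is one of them. C6 carries N2 by a double bond. N2 bears a formal positive charge and two oxygens, each with a formal negative charge, so this partner carries one net negative charge. That settles the left side.

Now the right partner, `[O:9]=[CH:7]CC(F)F`. C7 is the aldehyde carbon. It holds one hydrogen, a double bond to O9, and a methylene group that leads on to a carbon with two fluorines. I commit to C7 as the carbon that receives C6.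

Then I write down the other side of the arrow, `O=[N+:2]([O-])[C:6]1([C@@H:7]([O-:9])CC(F)F)CCCC1`. C6 holds N2, C7 and two ring carbons, four neighbours in all. The ring is still whole in the drawing. C7 holds O9, its hydrogen, the methylene group and C6. O9 carries a formal negative charge. N2 keeps its formal positive charge, with one oxygen drawn double and one drawn single and negative. The drawing is done.

I follow the path now, and I fix my terms for it. Unless something else is named, barriers are counted from the complex of the two partners and given in electronic energy, in a conductor-like polarizable continuum model of dimethyl sulfoxide, at B3LYP-D3(BJ)/ma-def2-SVP (with p functions on hydrogen); the geometries were optimised in that medium too. Bond orders are Wiberg bond orders in the IAO basis and charges are IAO charges.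

I look at C6 and C7. Once 3% of the stretch of the path in which the bonds change lies behind, the electronic energy at B3LYP-D3(BJ)/ma-def2-SVP (with p functions on hydrogen) in a conductor-like polarizable continuum model of dimethyl sulfoxide has come to 1.5 kcal/mol above the complex of the two partners; C6-C7 measures 2.67 Å (bond order 0.07).

How far along the stretch does C6-C7 reach the midpoint of its change? C6-C7 is half changed at 70% of the stretch of the path in which the bonds change.

Where does the transition state lie? 76% of that stretch lies before the transition state.

How high is the climb to it? The calculation finds a barrier that comes to 7.8 kcal/mol above the complex of the two partners, in electronic energy at B3LYP-D3(BJ)/ma-def2-SVP (with p functions on hydrogen) in a conductor-like polarizable continuum model of dimethyl sulfoxide. Beside it stands a barrier that comes to 8.1 kcal/mol above the complex of the two partners, in electronic energy at ωB97M-V/def2-TZVP//B3LYP-D3(BJ)/ma-def2-SVP (with p functions on hydrogen) in a conductor-like polarizable continuum model of dimethyl sulfoxide.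

How far has the bond change come at that saddle point? Judged by how far the bond change has come at the transition state, 61% (under 40% early, over 60% late), the transition state is late; the per cent of the stretch says where it lies on the way, which is another measure. Along the path the bonds change in one stage.

I turn to C6-C7 once more. Once 98% of the stretch of the path in which the bonds change lies behind, the electronic energy at B3LYP-D3(BJ)/ma-def2-SVP (with p functions on hydrogen) in a conductor-like polarizable continuum model of dimethyl sulfoxide has come to 6.2 kcal/mol above the complex of the two partners; C6-C7 measures 1.71 Å (bond order 0.76). The step as a whole comes out with a reaction energy of 5.7 kcal/mol between the minima at the two ends of the path, in electronic energy at B3LYP-D3(BJ)/ma-def2-SVP (with p functions on hydrogen) in a conductor-like polarizable continuum model of dimethyl sulfoxide.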